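The step is drawn as `[CH2:5]=[NH+:7][CH2-:9].CCO[C:6]1=[CH:3]CCC1>>CCO[C@@:6]12CCC[C@@H:3]1[CH2:9][NH:7][CH2:5]2`.

The left-hand partner is `[CH2:5]=[NH+:7][CH2-:9]`, a chain of three atoms. C5 is a methylene end joined to N7 by a double bond. N7 stands in the middle and carries one hydrogen and a formal positive charge. C9 is the other methylene end, with a formal negative charge.

The other partner is `CCO[C:6]1=[CH:3]CCC1`. Its double bond belongs to a ring of five carbons. C6 carries the ethoxy group and a ring methylene. C3, next to it, carries one hydrogen and a ring methylene.

On the right stands `CCO[C@@:6]12CCC[C@@H:3]1[CH2:9][NH:7][CH2:5]2`, where C6 and C3 are shared by two rings and C6 still carries the ethoxy group. Two new bonds form, C5-C6 and C9-C3. C5-N7 drops to a single bond, and C6-C3 drops to a single bond.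

The step drawn here, read from left to right, is a 1,3-dipolar cycloaddition of an azomethine ylide to an alkene.

The ring that holds the reacting double bond sits under the dipole's middle atom, and the group on that ring's reacting carbon points away from that atom.

What follows is electronic energy at B3LYP-D3(BJ)/def2-SVP in the gas phase, with each barrier counted from the complex of the two partners, wherever nothing else is named. Bond orders are Wiberg bond orders in the IAO basis. The pairs to watch are C5 with C6 and C9 with C3. 4% into the stretch of the path in which the bonds change, the electronic energy at B3LYP-D3(BJ)/def2-SVP in the gas phase stands at 6.2 kcal/mol above the complex of the two partners; C5-C6 is 2.74 Å long (bond order 0.07), C9-C3 is 2.73 Å long (0.07).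

Where on the path does the transition state lie? The transition state lies at 35% of the stretch of the path in which the bonds change. Early or late is judged here by the bond orders: on average the two forming bonds have come 29% of their way at the transition state (early under 40%, late over 60%), which makes it early; the place on the way, in per cent of the stretch, is a second measure.

How high does the energy stand at that point? The calculation finds an 11.8 kcal/mol barrier above the complex of the two partners, in electronic energy at B3LYP-D3(BJ)/def2-SVP in the gas phase for the transition state. Beside it stands a 13.3 kcal/mol barrier above the complex of the two partners, in electronic energy at ωB97M-V/def2-TZVP//B3LYP-D3(BJ)/def2-SVP in the gas phase.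

Which of the two new bonds has come further at the transition state? C9-C3 and C5-C6 are about equally far along at the transition state.

Do C5-C6 and C9-C3 change together, or one after the other? Along the path C9-C3 and C5-C6 change together. Along the path the bonds change in one stage.

At what point of the stretch has each bond made half of its change? C5-C6 has made half of its change by 50% of the stretch of the path in which the bonds change, and C9-C3 has made half of its change by 49% of that stretch.

How short are C5-C6 and C9-C3 near the close of the stretch? 97% into the stretch of the path in which the bonds change, the electronic energy at B3LYP-D3(BJ)/def2-SVP in the gas phase stands at 39.5 kcal/mol below the complex of the two partners; C5-C6 is 1.73 Å long (bond order 0.89), C9-C3 is 1.70 Å long (0.93). At 97% of that stretch the path is not yet at its end: the energy there lies 16.5 kcal/mol above the minimum at the product end of the path. The step as a whole has a reaction energy of -56.0 kcal/mol between the minima at the two ends of the path, in electronic energy at B3LYP-D3(BJ)/def2-SVP in the gas phase. With the geometries unchanged, a better level, ωB97M-V/def2-TZVP, gives this step a reaction energy of -64.7 kcal/mol.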